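How far along its path does the saddle point of this step lie, and how does that go with the reaction energy?

Let us begin at the reactant end of the path, before any bond has started to change. Two molecules stand there, `CCC[C:4](=[O:1])[CH:6]=[C:10]=[O:5]` and `C[C:2]#[C:9]C`, and the whole step, as drawn, is `CCC[C:4](=[O:1])[CH:6]=[C:10]=[O:5].C[C:2]#[C:9]C>>CCC[c:4]1[o:1][c:2](C)[c:9](C)[c:10](=[O:5])[cH:6]1`.

As drawn, from left to right, this step is a [4+2] cycloaddition of an alpha-oxoketene with an alkyne to a 4H-pyran-4-one.

Take the ketene partner and walk along its chain. A propyl group sits on C4, and C4 carries the carbonyl oxygen O1 by a double bond. C4 is also bonded to C6, which bears one hydrogen. C6 is joined by a double bond to C10, and C10 carries O5 by a double bond. So the chain runs O1, C4, C6, C10, with O5 on its far end. These four atoms are the four-atom component of the cycloaddition.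

Now the other partner, the alkyne. C2 and C9 are joined by a triple bond, and each bears one methyl group and nothing else. The two carbons carry the same group, so swapping them gives the same molecule as drawn. C2 and C9 are the two-atom component.

Next, the bonds. Two bonds form, and none breaks. O1 joins C2, so the new bond O1-C2 forms at the oxygen end of the chain. C10 joins C9, so the new bond C10-C9 forms at the carbon end. With both in place, a six-membered ring closes through O1, C2, C9, C10, C6 and C4.

Inside that ring the drawn bonds shift. O1-C4 drops to a single bond. C4-C6 rises to a double bond. C6-C10 drops to a single bond. C2-C9 goes from a triple bond to a double bond. C10-O5 is drawn as a double bond at both ends of the path.

In the product each reacting atom keeps what it came with. C2 and C9 each still bear a methyl group, and they now stand next to each other on the ring as a substituted double bond. O1 sits between C2 and C4, and C4 keeps its propyl group. C10 carries O5 as the ring carbonyl, and its neighbour C6 keeps its single hydrogen.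

How far a bond has come means the share that it has made of its change in Wiberg bond order between the path's two ends; energies are electronic, at B3LYP-D3(BJ)/def2-SVP, in the gas phase, counted from the complex of the two partners. The step has a barrier of 20.8 kcal/mol and a reaction energy of -54.5 kcal/mol. At the saddle point O1-C2 measures 2.37 Å (bond order 0.12) and C10-C9 measures 1.91 Å (bond order 0.45). The 102 steps of its class, computed alike, have a median of 24% for how far the two forming bonds have come at the saddle point, and eight of ten lie between 15% and 27%; here it is 27% on the mean: this step lies at the upper edge of that span, within a point of its end. Cut in two at their median reaction energy, -58.8 kcal/mol, these steps part so: the more downhill half has its saddle points at a median of 21%, the other half at 26%: in this class the bonds have come less far at the saddle points of the more downhill steps; this step is of the less downhill half. Over 116 classes computed alike the classes' saddle points lie at a median of 27% in the most downhill third of the classes, by their median reaction energies (-107.7 kcal/mol to -31.9 kcal/mol), of 40% in the middle third and of 51% in the third at the uphill end (-6.0 kcal/mol to +37.8 kcal/mol); this step's class, at -58.8 kcal/mol, stands in the first third; for related steps textbooks know this direction, the more downhill the earlier the saddle point, as the Hammond postulate. In 0 of every 100 steps of this step's class the bond that stands in O1-C2's place is further along at the saddle point than the one in C10-C9's, in 81 the other way round; in 19 the two are level or no call can be made; in this step C10-C9 is the further along. Within 9 points of the median of this step's class: there lie eight of ten or more of its steps, and so much a next step of the class has to allow for; less far the more downhill that next step is.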